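Start with what hangs on the reacting atoms of `N#Cc1cccc([C@@H:2]([CH:1]=[CH2:8])[S:3][C:7]#[N:9])c1`. C2 carries the cyanophenyl ring, one hydrogen and the sulfur S3, and it is also joined to the vinyl arm. In that arm C1 is the inner alkene carbon and C8 is the methylene end. S3 is bonded to C7, and C7 ends in the nitrile nitrogen N9. The ring has its own cyano group, meta to C2.

The job on the drawing is plain. N9-C8 forms and S3-C2 breaks. C1-C8 drops to a single bond, C7-N9 drops from a triple to a double bond, C2-C1 rises to a double bond, and C7-S3 rises to a double bond as well. The thiocyanate unit leaves C2 through sulfur and arrives on C8 through nitrogen. The reacting atoms C2, C1, C8, N9, C7 and S3 form a ring of six atoms at the transition state on both paths.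

The two paths make and break the same bonds. The fork lies in the shape of the new alkene. The Z-alkene path ends at `N#Cc1cccc(/[CH:2]=[CH:1]\[CH2:8][N:9]=[C:7]=[S:3])c1`, and the E-alkene path ends at `N#Cc1cccc(/[CH:2]=[CH:1]/[CH2:8][N:9]=[C:7]=[S:3])c1`. In the Z-alkene the ring and C8 stand on the same side of C2-C1, and in the E-alkene they stand on opposite sides.

The forecaster pictured a chair-like ring of reacting atoms. It reasoned that the aryl ring would sit pseudo-equatorial on the way to the E-alkene. It reasoned that the Z-alkene would need the ring pseudo-axial and close to the departing sulfur. It thought that the meta cyano group would act alike on both paths. The forecaster expected that the E-alkene path would have the lower barrier. The forecaster judged that the gap would be the usual one between a pseudo-axial and a pseudo-equatorial aryl group.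

Unless something else is named, an energy here is an electronic energy at ωB97M-V/def2-TZVP on geometries from B3LYP-D3(BJ)/def2-SVP in the gas phase, and a barrier is counted from the reactant at its lowest located minimum. The blind forecast that the E-alkene path would have the lower barrier holds: the barrier in electronic energy above the reactant at its lowest located minimum at ωB97M-V/def2-TZVP//B3LYP-D3(BJ)/def2-SVP in the gas phase on the Z-alkene path, 25.7 kcal/mol, is higher than that on the E-alkene path, 22.5 kcal/mol. As for the size of the gap, the blind forecast of 2.5 kcal/mol for the gap by which the E-alkene path would lie below the other, both barriers taken in electronic energy above the reactant at its lowest located minimum at ωB97M-V/def2-TZVP//B3LYP-D3(BJ)/def2-SVP in the gas phase, came out 0.7 kcal/mol too small, which counts as a hit.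

Put as a choice between the two routes, the E-alkene path is favoured over the Z-alkene path, of the paths computed; the barrier in electronic energy above the reactant at its lowest located minimum at ωB97M-V/def2-TZVP//B3LYP-D3(BJ)/def2-SVP in the gas phase of the Z-alkene path lies 3.2 kcal/mol above that of the E-alkene path.

Next come the two transition states themselves. The bond orders are of Wiberg's kind, in the IAO basis and the charges are IAO charges, at B3LYP-D3(BJ)/def2-SVP. For position along the path, the transition state is central in both paths. The two bonds to watch are the one being made, N9-C8, and the one being lost, S3-C2. S3-C2 is further along than N9-C8 at the Z-alkene transition state, and at the E-alkene transition state, S3-C2 is further along than N9-C8.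

Does anything in the bonds and charges tell the two transition states apart? Side by side, the two paths are about the same in the mean share of their change in bond order that the two forming and breaking bonds have made, the charge on N9, the charge on S3, the charge on C2, the charge on C8 and the synchronicity, all at the transition state.

Two comparisons remain on the energy side. One comes from the method behind the geometries, where the barrier in electronic energy above the reactant at its lowest located minimum at B3LYP-D3(BJ)/def2-SVP in the gas phase on the Z-alkene path, 15.5 kcal/mol, is higher than that on the E-alkene path, 12.5 kcal/mol. The other concerns the alkene products, where the reaction energy in electronic energy between the reactant and the product, each at its lowest located minimum at ωB97M-V/def2-TZVP//B3LYP-D3(BJ)/def2-SVP in the gas phase on the Z-alkene path, -5.8 kcal/mol, is higher than that on the E-alkene path, -8.7 kcal/mol.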